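I start with what is drawn. The reaction is `[CH:6]#[N+:9][CH2-:1].COC(=O)C[N:3]=[CH2:7]>>COC(=O)C[N:3]1[CH2:1][N:9]=[CH:6][CH2:7]1`. The left partner is a row of three heavy atoms: C6, N9, C1. C6 carries one hydrogen and a triple bond to N9. N9 carries the formal positive charge. C1 is a methylene end, bonded to N9, and it carries the formal negative charge. The right partner has a double bond between N3 and C7. C7 is a bare methylene end with two hydrogens and no other group. N3 carries a methylene group, and that methylene is joined to the methyl ester group. So the ester group sits one atom away from N3. I note that and move on.

As drawn, from left to right, this step is a 1,3-dipolar cycloaddition of a nitrile ylide to an imine.

Now the bonds. Two bonds must form: C6-C7 and C1-N3. C7-N3 drops to a single bond. The triple bond on N9 ends up as a double bond in the drawn product. The drawn product is a ring of five atoms. Three of them come from the left partner and two from the right. The ester group stays outside the ring, on its methylene. That much I can read off the drawing, and I commit to it. The height of the barrier and the place of the transition state I cannot read off.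

One note for what comes next: the level is B3LYP-D3(BJ)/def2-SVP in the gas phase, the energies are given in electronic energy and a barrier is counted from the complex of the two partners, unless something else is named. Also, the bond orders are of Wiberg's kind, in the IAO basis.

Where does the transition state lie? 34% of the stretch of the path in which the bonds change lies before the transition state. How far have the bond changes come there? Judged by how far the bond changes have come at the transition state, 26% on average (under 40% early, over 60% late), the transition state is early; the per cent of the stretch says where it lies on the way, which is another measure.

At that point I look at the pairs C6 with C7 and C1 with N3. Once 34% of the stretch of the path in which the bonds change lies behind, the electronic energy at B3LYP-D3(BJ)/def2-SVP in the gas phase has come to 5.8 kcal/mol above the complex of the two partners; C6-C7 measures 2.25 Å (bond order 0.33), C1-N3 measures 2.41 Å (0.22).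

How high is the barrier? The climb comes out as a barrier of 5.8 kcal/mol in electronic energy above the complex of the two partners at B3LYP-D3(BJ)/def2-SVP in the gas phase. Beside it stands a barrier of 7.4 kcal/mol in electronic energy above the complex of the two partners at ωB97M-V/def2-TZVP//B3LYP-D3(BJ)/def2-SVP in the gas phase.

Along the path the bonds change in one stage.

I stay with the same two pairs of atoms and go on toward the product side, to C6 with C7 and C1 with N3 once more. Once 96% of the stretch of the path in which the bonds change lies behind, the electronic energy at B3LYP-D3(BJ)/def2-SVP in the gas phase has come to 45.4 kcal/mol below the complex of the two partners; C6-C7 measures 1.55 Å (bond order 0.98), C1-N3 measures 1.73 Å (0.87).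

The path goes on beyond the point at 96% of that stretch: the energy there is still 12.5 kcal/mol above the minimum at the product end of the path. The whole path carries a -57.9 kcal/mol reaction energy in electronic energy between the minima at the two ends of the path at B3LYP-D3(BJ)/def2-SVP in the gas phase.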